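The 2-pyridyl member: `O=[S@:2]1[CH2:5][C:1](c2ccccn2)=[CH:3][CH2:9][O:4]1>>O=[S:2]=[O:4].c1ccc([C:1](=[CH2:5])[CH:3]=[CH2:9])nc1`. The hydrogen member: `O=[S@@:2]1[CH2:5][CH:1]=[CH:3][CH2:9][O:4]1>>O=[S:2]=[O:4].[CH2:5]=[CH:1][CH:3]=[CH2:9]`.

Read from left to right, both reactions drawn here are of one class: each is a retro-hetero-Diels-Alder loss of sulfur dioxide from a sultine to a diene.

The single change in constitution between the two structures lies on C1: the 2-pyridyl member carries a 2-pyridyl group there, joined through the pyridine carbon next to the ring nitrogen, and the hydrogen member carries a hydrogen. The rest of each reactant is drawn alike, apart from the opposite configuration at S2, which does not affect the barriers. Each is a six-membered ring that runs from S2 through C5, C1, C3, C9 and O4 back to S2, with a double bond at C1-C3 and a further oxygen doubly bonded to S2. Two bonds break in both members: C5-S2 and C9-O4. No bond forms between atoms that were apart in the ring. In the same step, C5-C1 rises to a double bond, C3-C9 rises to a double bond, O4-S2 rises to a double bond, and C1-C3 drops to a single bond. C1 is an end of neither broken bond. It stands next to C5, the atom at which C5-S2 breaks, and the bond from C1 to the changed group stays intact. The products are sulfur dioxide, built from S2, O4 and the further oxygen, and a diene with the chain C5, C1, C3, C9: butadiene from the hydrogen member, and from the 2-pyridyl member that chain with the 2-pyridyl group on C1.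

At 1.0 kcal/mol or less a gap counts as too close to call; one set of geometries, from the gas phase, serves both media; every barrier below is an electronic energy at B3LYP-D3(BJ)/def2-SVP; either member's barrier starts from the reactant at its lowest located minimum. Each member's transition state is the exo one; the endo paths are not compared here.

The 2-pyridyl member comes to a barrier of 22.3 kcal/mol in the gas phase, the hydrogen member to one of 21.2 kcal/mol; the hydrogen member's is the lower by 1.1 kcal/mol.

In a conductor-like polarizable continuum model of acetonitrile one finds a barrier of 22.0 kcal/mol for the 2-pyridyl member and of 21.7 kcal/mol for the hydrogen member, a gap of 0.3 kcal/mol: too close to call.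

From the gas phase to the conductor-like model of acetonitrile the 2-pyridyl member's barrier moves by -0.3 kcal/mol and the hydrogen member's by +0.5 kcal/mol; the gap between the two, counted as the hydrogen member's barrier less the 2-pyridyl member's, changes from -1.1 kcal/mol to -0.3 kcal/mol, by 0.8 kcal/mol.

Among 240 counted pairs that 221 reactions of the class form, by size, the median move is 0.5 kcal/mol for a barrier and 0.3 kcal/mol for a gap, and eight gaps of ten move by 0.7 kcal/mol or less; of the 117 pairs whose gap is called in the gas phase, the order is kept in the conductor-like model of acetonitrile by 109, turned round by none and too close to call for 8; this pair is among those counted.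

Turning to a further pair of the class, the gap in the conductor-like model of acetonitrile is estimated as the gap in the gas phase, plus or minus 0.7 kcal/mol in eight cases of ten; against a gap's 0.3 kcal/mol, a barrier's own median move is 0.5 kcal/mol: more, but not twice as much; how true the continuum model is lies outside these numbers.

With 0.8 kcal/mol, the move of this pair's gap lies beyond the 0.7 kcal/mol that eight of ten keep; and the order that is called in the gas phase cannot be called in the conductor-like model of acetonitrile.

How often such an estimate holds was counted on some computed cases of the class; for further cases it may hold less often.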